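How do I think through this step, starting from nothing but the drawing?

Start with the drawing itself: `C[N+:1](C)([O-:9])[CH2:8][C:6]#[C:7]C1OCCO1>>C[N:1](C)[O:9][C:7](C1OCCO1)=[C:6]=[CH2:8]`. N1 carries two methyl groups and O9, with a formal positive charge on N1 and a formal negative charge on O9. The fourth group on N1 is the methylene carbon C8, which is joined to C6. C6 and C7 are the two carbons of the triple bond, and C7 carries an acetal ring. That ring has five members, two of them oxygen.

The step drawn here, read from left to right, is a [2,3] shift of propargylamine N-oxides to O-allenyl hydroxylamines.

Now compare the two sides. O9 ends up on C7, so C7-O9 forms, and C8-N1 breaks. N1 keeps O9 and both methyl groups, and the formal charges are gone on the right. C7-C6 is drawn triple on the left and double on the right, and C6-C8 rises to a double bond. So ask: how long are the two reacting bonds at the transition state, and has one of them come further than the other?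

By bond order is meant the Wiberg bond order in the IAO basis, by charge the IAO charge, at B3LYP-D3(BJ)/def2-SVP.

The optimised saddle point has 2.15 Å for C7-O9 and 2.03 Å for C8-N1 at the transition state. For scale, the ends of the path have C8-N1 measuring 1.54 Å at the reactant end of the path and C7-O9 measuring 1.37 Å at the product end of the path. In bond order, C7-O9 stands at 26% of its change in bond order at the transition state, and C8-N1 stands at 50% of its change in bond order. At the transition state, C8-N1 is further along than C7-O9. This is an early transition state, and on average the two forming and breaking bonds stand at 38% of their change in bond order at the transition state. The carbon chain has moved as well, with a bond order of 1.37 for C6-C8 and a bond order of 2.42 for C7-C6.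

What happens to the charge on the oxygen as it reaches for carbon? The calculation places -0.71 e on O9 at the reactant end of the path and -0.50 e on O9 at the transition state. On the carbon it reaches for, the figures are -0.07 e on C7 at the reactant end of the path and 0.02 e on C7 at the transition state.

Which motion carries the structure across the saddle point? This structure has a single imaginary frequency of 149i cm-1, and C7-O9 makes up 81% of the stretching of the two forming and breaking bonds in the imaginary mode.

That leaves two questions: how high is the climb, and where does the step end? What follows is electronic energy at ωB97M-V/def2-TZVP on geometries from B3LYP-D3(BJ)/def2-SVP in the gas phase, with each barrier counted from the minimum at the reactant end of the path, wherever nothing else is named. The calculation puts the climb at a 20.7 kcal/mol barrier above the minimum at the reactant end of the path, in electronic energy at ωB97M-V/def2-TZVP//B3LYP-D3(BJ)/def2-SVP in the gas phase. The step closes with a -16.6 kcal/mol reaction energy between the minima at the two ends of the path, in electronic energy at ωB97M-V/def2-TZVP//B3LYP-D3(BJ)/def2-SVP in the gas phase.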